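A: What happens to the atoms in this step, and what comes out of it?

B: Start with the groups on the reacting atoms. The left side is a single molecule, `C[S@+:8]([CH2-:4])[CH2:6][CH2:3]c1cccc(F)c1`. Sulfur S8 carries a positive formal charge and three carbons: a methyl group, C4 and C6. C4 is a methylene carbon with a negative formal charge. C6 is a methylene carbon joined to C3, and C3 is a methylene carbon that bears H3 and an aryl ring with fluorine in the meta position. The right side holds two molecules, dimethyl sulfide, `C[S:8][CH3:4]`, and the fluorinated styrene, `Fc1cccc([CH:3]=[CH2:6])c1`.

The step drawn here, read from left to right, is an alpha',beta elimination of a free sulfonium ylide over five centres, the ylide carbon taking the beta hydrogen, giving an alkene and a sulfide.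

On the product side, H3-C4 is a new bond: H3 passes from C3 to C4, and C4 ends as a methyl group on S8. The H3-C3 bond breaks. C6-S8 breaks as well, and S8 ends as the sulfur of the neutral sulfide. C3-C6 rises to a double bond, with C6 as the terminal methylene of the vinyl group and C3 as the vinyl carbon on the ring. The formal charges on S8 and C4 are gone from the drawing, and both products are neutral.

The comparison is of electronic energies in the gas phase; a reaction energy is the difference between the separate, relaxed molecules of the two sides; the geometries come from B3LYP-D3(BJ)/def2-SVP and stay the same at both levels.

At B3LYP-D3(BJ)/def2-SVP this step's reaction energy is -32.8 kcal/mol; at ωB97M-V/def2-TZVP it is -28.4 kcal/mol: a shift of +4.4 kcal/mol.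

In this class, with 50 steps counted, the shift has its median at +3.0 kcal/mol; +0.4 kcal/mol to +4.4 kcal/mol holds eight of ten; this step is among those counted and lies at the upper end of that span.

With a further step of this class in hand, the class's rule gives that step's reaction energy at ωB97M-V/def2-TZVP as the one at B3LYP-D3(BJ)/def2-SVP plus 3.0 kcal/mol, with a margin of 2.6 kcal/mol, as far as that span reaches from the median; what the margin covers is the shift's spread among the counted steps, not the error of either level.

This step by the rule: -32.8 kcal/mol plus 3.0 kcal/mol comes to -29.8 kcal/mol; the value computed at ωB97M-V/def2-TZVP is -28.4 kcal/mol; the difference, 1.4 kcal/mol, is inside the margin.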